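In `C[C:6](C[N:9]=[C:2](O)O)=[O:3]>>C[C:6]12C[N:9]1[C:2](O)(O)[O:3]2`, C6-N9 and C2-O3 are the new bonds to be made, while C6-O3 and C2-N9 each drop to a single bond. The steps classed with this one are steps that start from one molecule, taken from two public data sets and computed anew; they share one pattern of bonds with it: a carbon-nitrogen bond forms, a carbon-oxygen bond forms, a carbon-nitrogen double bond becomes a single bond and a carbon-oxygen double bond becomes a single bond. Membership goes by the changing bonds and by which of them share an atom, not by what else the molecule bears; the largest member has 8 non-hydrogen atoms. The reactant `C[C:6](=[O:3])C[N:9]=[C:2](O)O` is an open chain with a ketone at one end and a carbon-nitrogen double bond at the other. C6 is the carbonyl carbon, and O3 is its oxygen. Beside O3, C6 bears a methyl group and a methylene group. That methylene group is the only link between C6 and N9 in the reactant. N9 bears the methylene group and is double-bonded to C2, and C2 carries two hydroxyl groups. The new bond at C6 therefore joins two atoms that are one carbon apart, and the new bond at C2 reaches the carbonyl oxygen. The product `C[C:6]12C[N:9]1[C:2](O)(O)[O:3]2` is bicyclic: a three-membered ring of C6, N9 and the methylene carbon shares the C6-N9 bond with a four-membered ring of C6, N9, C2 and O3. C6 now bears the methyl group, the methylene group, N9 and O3, all by single bonds. C2 bears three oxygen atoms and N9.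

Geometries from B3LYP-D3(BJ)/def2-SVP; on them electronic energies in the gas phase, barriers from the minimum at the reactant end of the path. Between M06-2X/def2-TZVP and ωB97M-V/def2-TZVP this step's barrier moves by -0.8 kcal/mol: from 58.4 kcal/mol to 57.6 kcal/mol. The 36 steps of its class computed alike show -1.5 kcal/mol in the median for that change, eight of ten between -2.5 kcal/mol and -0.4 kcal/mol: this step lies inside that span. To estimate the barrier at ωB97M-V/def2-TZVP of a next step computed alike, take its barrier at M06-2X/def2-TZVP, add the median of the class and keep 1.1 kcal/mol as allowance; eight of ten or more of the counted steps lay inside. This step's own barriers, 58.4 kcal/mol at M06-2X/def2-TZVP and 57.6 kcal/mol at ωB97M-V/def2-TZVP, differ by 0.8 kcal/mol; with the median added the sum reads 56.9 kcal/mol and misses by 0.7 kcal/mol: within the allowance. This step belongs to the 36 steps counted.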